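Start with the groups that you can read off the reacting atoms in this step: `[O:7]=[CH:4][NH2:5].C=C[CH:8](N)[OH:10]>>[OH:7][CH2:4][NH2:5].C=C[C:8](N)=[O:10]`. What changes in this step is this: a carbon-hydrogen bond forms, a hydrogen-oxygen bond forms, a carbon-hydrogen bond breaks, a hydrogen-oxygen bond breaks, a carbon-oxygen single bond becomes a double bond and a carbon-oxygen double bond becomes a single bond; the class of this step holds steps that start from two molecules, taken from a public data set and computed anew, that share one pattern of such changes with it. The sorting looks at the changing bonds and at which of them share an atom, at nothing beyond in the molecules; the members hold up to 9 non-hydrogen atoms. What do you have on the left? The first molecule is formamide: its carbon C4 bears one hydrogen, the amino nitrogen N5 and the doubly bonded oxygen O7. The second is an amino alcohol: its carbon C8 bears a vinyl group, an amino group, the hydrogen H8 and the hydroxyl oxygen O10, and O10 carries the hydrogen H10. Which bonds change? Two bonds break, H8-C8 and H10-O10, and two form between the molecules, C4-H8 and O7-H10. H8 ends up on the carbon of formamide, and H10 on its oxygen. C8-O10 rises to a double bond, and C4-O7 drops to a single bond. What does the saddle point look like? Six of the seven named atoms form a ring there, and N5 lies outside it. And what comes out? You get aminomethanol, in which C4 now bears two hydrogens and a hydroxyl group, and acrylamide, in which C8 now bears a carbonyl oxygen in place of its hydrogen and hydroxyl group. Electronic energies in the gas phase, barriers from the separated molecules; both levels on geometries from B3LYP-D3(BJ)/def2-SVP. This step's barrier is 25.8 kcal/mol at B3LYP-D3(BJ)/def2-SVP and 34.6 kcal/mol at ωB97M-V/def2-TZVP: it moves by +8.8 kcal/mol. Among the 30 steps of its class computed alike the median move is +9.1 kcal/mol; between +8.1 kcal/mol and +10.1 kcal/mol lie eight of ten: this step lies inside that span. What carries over to a next step computed alike is the barrier at B3LYP-D3(BJ)/def2-SVP plus the class's median, with an allowance of 1.0 kcal/mol, as an estimate of the barrier at ωB97M-V/def2-TZVP: of the steps counted, eight of ten or more bear that out. With nothing added this step's barrier at B3LYP-D3(BJ)/def2-SVP lies 8.8 kcal/mol from the one at ωB97M-V/def2-TZVP; the class's median brings it to 34.9 kcal/mol, which is 0.3 kcal/mol off: within the allowance. The 30 steps counted include this step.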